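On the reacting atoms of `CCC[C:8]1=[C:3](C)[N:5](C)[C:1](=[O:7])[C:2]1=O>>CCC[C:8](/[C:3](C)=[N:5]/C)=[C:2]=O.[C-:1]#[O+:7]` sit a methyl group at N5, a methyl group at C3 and a propyl chain at C8, while C1 and C2 each carry a carbonyl oxygen, labelled O7 at C1 and unlabelled at C2. As drawn, from left to right, this step is a loss of carbon monoxide from a pyrrole-2,3-dione to an imidoylketene. The reactant `CCC[C:8]1=[C:3](C)[N:5](C)[C:1](=[O:7])[C:2]1=O` is a five-membered ring of C1, C2, C8, C3 and N5, with a double bond between C8 and C3 and with C1 and C2 as adjacent carbonyl carbons. Two bonds break: N5-C1 and C1-C2. C1 leaves the ring with O7 as carbon monoxide, `[C-:1]#[O+:7]`, which is drawn with a negative formal charge on C1 and a positive formal charge on O7, and C1-O7 rises to a triple bond. The other product, `CCC[C:8](=[C:2]=O)/[C:3](C)=[N:5]/C`, is an open chain, and in it N5-C3 rises to a double bond. C8-C3 drops to a single bond, and C2-C8 rises to a double bond. C2 is drawn with double bonds to both C8 and its oxygen, the cumulated unit of the ketene. The geometries are those optimised in the gas phase, and a solvent model enters by single-point energies on them; the barriers told here are electronic energies, all at B3LYP-D3(BJ)/def2-SVP; a barrier is counted from the reactant at its lowest located minimum. This step's barrier is 57.1 kcal/mol in a conductor-like polarizable continuum model of acetonitrile and 58.4 kcal/mol in the SMD (solvation model based on density) continuum model of acetonitrile; that makes a shift of +1.3 kcal/mol. Across the 245 steps counted in this class, this change of model moves the barrier by +1.6 kcal/mol in the median; +1.3 kcal/mol to +1.9 kcal/mol covers eight of ten steps; this step is one of the counted; it lies at the lower edge of that span. Where a further step of this class comes in, the estimate of the barrier in the SMD model of acetonitrile is the value in the conductor-like model of acetonitrile plus 1.6 kcal/mol; the margin that goes with the estimate is 0.3 kcal/mol (so far does the span reach from its median); the margin takes up the spread of the shift: how near a continuum model comes to a real solvent is another matter. On the present step 57.1 kcal/mol plus 1.6 kcal/mol comes out at 58.7 kcal/mol, while the SMD model of acetonitrile gives 58.4 kcal/mol; the two lie 0.3 kcal/mol apart, inside the margin; without the 1.6 kcal/mol of the rule the gap is 1.3 kcal/mol.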